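`CC(=O)[CH:5]=[N+:2]=[N-:4].CS[C:1](C)=[CH2:3]`

Five atoms carry the change in this step: C5, N2 and N4 of the diazo compound `CC(=O)[CH:5]=[N+:2]=[N-:4]` and C1 and C3 of the alkene `CS[C:1](C)=[CH2:3]`. At the saddle point these reacting atoms form a ring of five, with the acetyl carbonyl group s-cis to the C5-N2 bond. Written out with its labels, the step is `CC(=O)[CH:5]=[N+:2]=[N-:4].CS[C:1](C)=[CH2:3]>>CS[C@@:1]1(C)[C@@H:5](C(C)=O)[N:2]=[N:4][CH2:3]1`.

The drawn structures say what must happen. C5 bears the acetyl group and one hydrogen, and it is joined to N2, which in turn is joined to the terminal N4. C1 bears a methyl group and the methylthio group; C3 is the methylene end of the alkene. C5-C1 forms and N4-C3 forms, and these two new bonds close the ring of the product `CS[C@:1]1(C)[CH2:3][N:4]=[N:2][C@@H:5]1C(C)=O`. C5-N2 drops to a single bond, and C1-C3 drops to a single bond as well. In the product N2 and N4 stand side by side, doubly bonded as drawn, between C5 and C3.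

What a review can say of such a step depends on a number, and a barrier is always a barrier at some level. Here the saddle point and the minima on both sides were optimised once, and four further levels were then applied as single points to those structures. The convention comes before any energy: the level is B3LYP-D3(BJ)/def2-SVP in the gas phase and the energies are given in electronic energy, unless something else is named; a barrier is counted from the separated molecules.

How does the barrier of this one saddle point differ when the level is exchanged? What does each of the four other levels do to it, and by how much?

The levels are taken with the basis set exchanged at the start and the other three by name after that. To begin, going from B3LYP-D3(BJ)/def2-SVP to B3LYP-D3(BJ)/6-31G(d)//B3LYP-D3(BJ)/def2-SVP, in electronic energy in the gas phase, lowers the barrier, counted from the separated molecules, by 1.3 kcal/mol. Next, going from B3LYP-D3(BJ)/def2-SVP to M06-2X/def2-TZVP//B3LYP-D3(BJ)/def2-SVP, in electronic energy in the gas phase, raises the barrier, counted from the separated molecules, by 8.3 kcal/mol. In turn, going from B3LYP-D3(BJ)/def2-SVP to PBE0-D3(BJ)/def2-TZVP//B3LYP-D3(BJ)/def2-SVP, in electronic energy in the gas phase, raises the barrier, counted from the separated molecules, by 3.8 kcal/mol. Finally, going from B3LYP-D3(BJ)/def2-SVP to ωB97X-D/6-311+G(d,p)//B3LYP-D3(BJ)/def2-SVP, in electronic energy in the gas phase, raises the barrier, counted from the separated molecules, by 6.3 kcal/mol.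

These four statements concern this step alone, and they rank none of the levels. Which barriers stand behind the shifts? In the same order of levels, with the saddle point and the minima on both sides kept as optimised at B3LYP-D3(BJ)/def2-SVP, the barrier in electronic energy above the separated molecules in the gas phase comes to 18.8 kcal/mol at B3LYP-D3(BJ)/def2-SVP, 17.5 kcal/mol at B3LYP-D3(BJ)/6-31G(d), 27.1 kcal/mol at M06-2X/def2-TZVP, 22.6 kcal/mol at PBE0-D3(BJ)/def2-TZVP and 25.1 kcal/mol at ωB97X-D/6-311+G(d,p).

The other quantity is the reaction energy, counted to the ring product. The geometry's own level yields a -21.7 kcal/mol reaction energy in electronic energy between the separate, relaxed molecules of the two sides at B3LYP-D3(BJ)/def2-SVP in the gas phase. With the basis set exchanged, the calculation finds a -24.9 kcal/mol reaction energy in electronic energy between the separate, relaxed molecules of the two sides at B3LYP-D3(BJ)/6-31G(d)//B3LYP-D3(BJ)/def2-SVP in the gas phase. The third entry is a -21.4 kcal/mol reaction energy in electronic energy between the separate, relaxed molecules of the two sides at M06-2X/def2-TZVP//B3LYP-D3(BJ)/def2-SVP in the gas phase. After it stands a -24.2 kcal/mol reaction energy in electronic energy between the separate, relaxed molecules of the two sides at PBE0-D3(BJ)/def2-TZVP//B3LYP-D3(BJ)/def2-SVP in the gas phase. The series closes with a -25.9 kcal/mol reaction energy in electronic energy between the separate, relaxed molecules of the two sides at ωB97X-D/6-311+G(d,p)//B3LYP-D3(BJ)/def2-SVP in the gas phase.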